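`c1coc([CH2:6][OH:5])n1.C1CC1[CH:7]=[O:3]>>c1coc([CH:6]=[O:5])n1.C1CC1[CH2:7][OH:3]`

`C1COC([CH2:6][OH:5])O1.C1CC1[CH:7]=[O:3]>>C1COC([CH:6]=[O:5])O1.C1CC1[CH2:7][OH:3]`

The two reactions shown share their class: either one, taken from left to right as drawn, is an uncatalysed transfer of two hydrogens from an alcohol to a carbonyl group.

Both reactions have the same partner on the left-hand side: `[O:3]=[CH:7]C1CC1`, an aldehyde whose carbonyl carbon C7 carries a cyclopropyl ring. On the right-hand side, this partner appears as the primary alcohol `[OH:3][CH2:7]C1CC1`. The other molecule on the left is in each case a primary alcohol, with C6 bearing H6 and O5, and the hydroxyl hydrogen H5 on O5. On the right, that molecule is an aldehyde with C6 as its carbonyl carbon. The right-hand side has the new bonds H6-C7 and H5-O3, and H6-C6 and O5-H5 are lost. C6-O5 rises to a double bond, and C7-O3 drops to a single bond.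

The one group changed is the substituent on C6. In the oxazol-2-yl member, it is a five-membered oxazole ring, attached through the carbon between its ring oxygen and ring nitrogen, in the alcohol `[OH:5][CH2:6]c1ncco1` and the aldehyde `[O:5]=[CH:6]c1ncco1`. In the 1,3-dioxolan-2-yl member, it is a saturated five-membered ring, attached through the carbon between its two ring oxygens, in the alcohol `[OH:5][CH2:6]C1OCCO1` and the aldehyde `[O:5]=[CH:6]C1OCCO1`. On each side of both reactions, the group sits directly on C6, an atom whose bonds change. C7 and O3 belong to the other molecule.

What is compared throughout is the electronic reaction energy at B3LYP-D3(BJ)/def2-SVP; the structures of reactants and products were optimised once, in the gas phase, and both media use them; reaction energies are ranked with their signs, the more negative being the lower, and not ranked at 1.0 kcal/mol or less apart; one definition serves both members: right-hand side less left-hand side, taken between the separate, relaxed molecules of the two sides. In the gas phase the oxazol-2-yl member shows a reaction energy of 4.5 kcal/mol, the 1,3-dioxolan-2-yl member one of 9.7 kcal/mol; the two differ by 5.2 kcal/mol, with the oxazol-2-yl member the lower. In a conductor-like polarizable continuum model of toluene the reaction energy of the oxazol-2-yl member is 3.8 kcal/mol and that of the 1,3-dioxolan-2-yl member 9.5 kcal/mol, so that the oxazol-2-yl member lies 5.7 kcal/mol lower. Run the 1,3-dioxolan-2-yl member's reaction forwards and the oxazol-2-yl member's backwards, on paper: the energy of that exchange is the 1,3-dioxolan-2-yl member's reaction energy less the oxazol-2-yl member's. As the medium changes, the oxazol-2-yl member's reaction energy shifts by -0.7 kcal/mol, the 1,3-dioxolan-2-yl member's by -0.2 kcal/mol; with its sign, the difference is +5.2 kcal/mol before and +5.7 kcal/mol after the change, 0.5 kcal/mol apart. Within the class (242 counted pairs from 215 reactions), a pair's difference changes by a median of 0.3 kcal/mol, against 0.5 kcal/mol for a reaction energy alone, both as sizes; in eight pairs out of ten the change is 0.6 kcal/mol or less; 153 pairs can be ranked in the gas phase, and in the conductor-like model of toluene the ranking is unchanged in 146, reversed in none and lost, as too close, in 7; this pair is part of that count. On a further pair from this class, take the difference in the conductor-like model of toluene to be its value in the gas phase: within 0.6 kcal/mol of that value eight times out of ten; the lower member stays the lower in 146 of 153 pairs that can be ranked; one reaction energy alone shifts by 0.5 kcal/mol in the median, more than the 0.3 kcal/mol of a difference but short of double; the accuracy of the continuum model is not what these counts test. In this pair the difference changes by 0.5 kcal/mol, within the rule's 0.6 kcal/mol; the ranking is the same both times: the oxazol-2-yl member lies lower in the gas phase and in the conductor-like model of toluene.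

How often such an estimate holds was counted on some computed cases of the class; for further cases it may hold less often.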